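The bonds to be made in `C/[CH:6]=[N+:4](/C)[O-:9].CCOC[C:1]#[CH:5]>>CCOC[C:1]1=[CH:5][C@@H:6](C)[N:4](C)[O:9]1` are two: C6-C5 forms between the carbon of the nitrone's carbon-nitrogen double bond and the terminal carbon of the alkyne, and O9-C1 forms between the nitrone oxygen and the internal carbon of the alkyne. No bond breaks outright in the drawing: C6-N4 drops to a single bond and C5-C1 drops to a double bond. One molecule is a nitrone, in which N4 carries a formal positive charge and a methyl group, O9 carries a formal negative charge, and C6 bears a methyl group and one hydrogen. The other is a terminal alkyne, ethyl propargyl ether, in which C5 bears the alkyne hydrogen and C1 bears a methylene group that leads through an ether oxygen to an ethyl group. The product holds a new ring of five atoms, with no formal charge left on N4 or O9 and with a stereocentre at C6.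

This reaction's class has a card (a summary in numbers, counted over reactions of one class), which rests on 55 reactions of our own computing; each is, as drawn, a 1,3-dipolar cycloaddition of a nitrone to an alkyne; all of them pair a nitrone with a terminal alkyne; where a reaction has more than one path, the card counts the one that bonds the substituted carbon of the alkyne to the oxygen end of the dipole. Energies are electronic energies at ωB97M-V/def2-TZVP//B3LYP-D3(BJ)/def2-SVP in the gas phase; a barrier counts from the separated molecules. Half of the card's barriers lie under 10.6 kcal/mol, half over it; the middle eight tenths reach from 8.0 kcal/mol to 12.7 kcal/mol. Estimating each member by the median of all the others gives a mean absolute error of 1.5 kcal/mol, and 67% of the members come out within two kcal/mol. Made without this reaction, the estimate is 10.5 kcal/mol. Calculated, this reaction's barrier is 13.5 kcal/mol. Held against the range that eight in ten of the card's barriers fill, this barrier lies over its upper end. By 3.0 kcal/mol the estimate is too low: a miss larger than the card's mean error, 1.5 kcal/mol. At the saddle point, for C6-C5 eight of ten of the card's reactions have 2.13 Å to 2.20 Å, the card estimates 2.16 Å, and the calculation gives 2.16 Å; for O9-C1 eight of ten of the card's reactions have 2.07 Å to 2.24 Å, the card estimates 2.16 Å, and the calculation gives 2.17 Å.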